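A: Here is what the forecaster saw: `O=C(N/N=C(\C=C\c1ccccc1[O-:1])c1cc(O)ccc1O)Nc1ccc(Br)cc1.C[CH2:6][Br:2]>>C[CH2:6][O:1]c1ccccc1/C=C/C(=N\NC(=O)Nc1ccc(Br)cc1)c1cc(O)ccc1O.[Br-:2]`. The forecaster thought of the unsolvated anion, which should be quite reactive.

B: As drawn, from left to right, this step is a displacement of halide from an alkyl halide by an aryloxide. Would that anion be as strong as a small alkoxide?

A: The forecaster argued that it would be much weaker. It reasoned that the charge would spread into the ring and through the vinyl link toward the far end of the molecule.

B: And the other partner?

A: The forecaster expected the methyl group on C6 to raise the barrier compared with a methyl halide. It reasoned that bromoethane would bind against the large anion. Some of that attraction should be lost as the partners align for backside attack.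

B: What did that mean for the barrier?

A: The forecaster concluded that one figure would cover these points.

B: And the two changing bonds?

A: The forecaster reasoned that the delocalized anion giving way to bromide would make the step moderately exothermic or close to thermoneutral. It expected a fairly central, slightly early transition state. C6-Br2 should be stretched there, and O1-C6 should be well longer than the final ether bond.

B: Then to the calculation. On what footing do its energies stand?

A: The setting, unless another is named: electronic energy, OrbMol v2, the gas phase, with a barrier measured from the complex of the two partners. In place of DFT stands OrbMol v2, a neural network potential whose teacher was ωB97M-V/def2-TZVPD; only one starting conformer was followed.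

B: How high is the barrier?

A: Computed, the step has a 22.8 kcal/mol barrier. The blind forecast of 19.0 kcal/mol for the barrier lies 3.8 kcal/mol under the calculated value.

B: What does the saddle point look like?

A: The three reacting atoms show an angle O1-C6-Br2 of 164° at the transition state. The bond orders are of Wiberg's kind from GFN2-xTB and the charges are GFN2-xTB charges, on the potential's geometries. Those give a bond order of 0.40 for O1-C6 at the transition state and a bond order of 0.44 for C6-Br2.

B: Which distances belong to the new bond?

A: The calculation gives O1-C6 measuring 1.45 Å at the product end of the path, and next comes O1-C6 measuring 1.94 Å at the transition state. The forecast of 2.03 Å for O1-C6 is 0.09 Å longer than the calculated value and counts as a hit.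

B: And the bond to bromine?

A: In the computed structures we have C6-Br2 measuring 1.97 Å at the reactant end of the path, then C6-Br2 measuring 2.54 Å at the transition state. The forecast of 2.36 Å for C6-Br2 is 0.18 Å shorter than the calculated value.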